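At the reactant end of the path the six-membered ring of `O=[N+]([O-])c1cccc(-c2nncnn2)c1` is whole, and `[CH:4]#[C:5]C` holds its triple bond, C4-C5. With the reacting atoms labelled, the step as drawn is `O=[N+]([O-])c1cccc(-[c:6]2[n:9][n:11][cH:3][n:1][n:8]2)c1.C[C:5]#[CH:4]>>C[C:5]1=[CH:4][C@:6]2(c3cccc([N+](=O)[O-])c3)[N:9]=[N:11][C@H:3]1[N:1]=[N:8]2`. As drawn, from left to right, this step is a Diels-Alder reaction of an azine with an alkyne.

Going round the ring from C6, the atoms are N9, N11, C3, N1 and N8, and N8 is bonded to C6 again. Four of the six ring atoms are therefore nitrogen, in two adjacent pairs, N9 and N11 on one side and N1 and N8 on the other. C6 carries the benzene ring with its nitro group, and C3 carries a hydrogen. In the alkyne, C5 carries the methyl group and C4 carries a hydrogen. Comparing the two sides of the arrow, two bonds form, C6-C4 and C3-C5, and each joins a ring carbon to an alkyne carbon. The methyl-bearing C5 thus ends up on C3, the ring carbon with the hydrogen, and C4 on C6, the carbon with the aryl group. On the product side, `C[C:5]1=[CH:4][C@:6]2(c3cccc([N+](=O)[O-])c3)[N:9]=[N:11][C@H:3]1[N:1]=[N:8]2` has C6 and C3 linked by three bridges of two atoms each: C4 and C5, N9 and N11, N8 and N1. C4-C5 is drawn there as a double bond, and N9-N11 and N8-N1 are drawn as double bonds as well. What the drawing leaves open is how high the path climbs and where on it the transition state lies.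

For the energies that follow, the setting, unless another is named: electronic energy, B3LYP-D3(BJ)/def2-SVP, the gas phase, with a barrier measured from the complex of the two partners. As for the bonds, the bond orders are of Wiberg's kind, in the IAO basis and the charges are IAO charges.

The bonds to look at are C6-C4 and C3-C5, the two that link the ring to the alkyne. 25% into the stretch of the path in which the bonds change, the electronic energy at B3LYP-D3(BJ)/def2-SVP in the gas phase stands at 15.9 kcal/mol above the complex of the two partners; C6-C4 is 2.36 Å long (bond order 0.15), C3-C5 is 2.36 Å long (0.15).

Where does the transition state lie? The transition state lies at 44% of the stretch of the path in which the bonds change.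

How far have the two forming bonds come there? The two forming bonds have made 33% of their change in bond order at the transition state, on average: by that measure (under 40% early, over 60% late) it is early; where it lies on the way, in per cent of the stretch, is another measure.

How high is that point? The climb comes out as a barrier of 19.7 kcal/mol in electronic energy above the complex of the two partners at B3LYP-D3(BJ)/def2-SVP in the gas phase. Right beside it stands a barrier of 21.1 kcal/mol in electronic energy above the complex of the two partners at ωB97M-V/def2-TZVP//B3LYP-D3(BJ)/def2-SVP in the gas phase. The path runs in one stage.

Now to C6 and C3 once more, the atoms that carry the new bonds. 98% into the stretch of the path in which the bonds change, the electronic energy at B3LYP-D3(BJ)/def2-SVP in the gas phase stands at 23.3 kcal/mol below the complex of the two partners; C6-C4 is 1.60 Å long (bond order 0.95), C3-C5 is 1.55 Å long (0.96). The point at 98% of that stretch is not the path's end: its energy stands 6.7 kcal/mol above the minimum at the product end of the path. The calculation gives a reaction energy of -30.0 kcal/mol in electronic energy between the minima at the two ends of the path at B3LYP-D3(BJ)/def2-SVP in the gas phase.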